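`C[N:5](O)[C:8](=[O:3])[CH2:2][C:6]#N`

Three bonds have to be dealt with here: N5-C6 forms, while C2-C6 breaks and N5-C8 breaks. The starting material is `C[N:5](O)[C:8](=[O:3])[CH2:2][C:6]#N`, an amide whose nitrogen N5 carries a methyl group and a hydroxyl group, and whose carbonyl carbon C8 is tied to the methylene C2, which in turn holds the cyano carbon C6. The cyano group leaves C2 and lands on N5. What remains of the acyl part, the atoms C2, C8 and O3, departs as `[O:3]=[C:8]=[CH2:2]`. The nitrogen fragment, now bearing the cyano group, is `C[N:5](O)[C:6]#N`. In the drawn structures C2-C8 rises to a double bond.

Look at which atoms have to meet. N5 is bonded to C8, C8 to C2, C2 to C6, and the new bond joins C6 back to N5. At the saddle point these four reacting atoms make up a four-membered ring, and O3 stands outside that ring on C8, so one of the changing bonds lies outside it as well: C8-O3, which is drawn double on both sides and changes only in its computed bond order.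

A bench chemist reading a barrier in a paper wants to know what it costs to push a cyano group across like this, and how the answer depends on the level named beside it. How high is the saddle point above the starting amide? What does the fragmentation cost from end to end? Which shift does each single-point level bring? The convention comes ahead of any energy: barriers are counted from the minimum at the reactant end of the path; unless something else is named they are given in electronic energy, in the gas phase, at B3LYP-D3(BJ)/def2-SVP. The saddle point and the minima on both sides were optimised at this level, and the other two levels are single points on those structures.

For the climb itself, the barrier in electronic energy above the minimum at the reactant end of the path in the gas phase, always with the saddle point and the minima on both sides as optimised at B3LYP-D3(BJ)/def2-SVP, comes to 83.7 kcal/mol at B3LYP-D3(BJ)/def2-SVP, 85.6 kcal/mol at M06-2X/def2-TZVP and 85.4 kcal/mol at ωB97M-V/def2-TZVP. The end-to-end balance at the geometry's own level is a 47.0 kcal/mol reaction energy in electronic energy between the minima at the two ends of the path at B3LYP-D3(BJ)/def2-SVP in the gas phase.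

Now the two other levels, one by one. As for the barrier, set against B3LYP-D3(BJ)/def2-SVP, M06-2X/def2-TZVP//B3LYP-D3(BJ)/def2-SVP raises the barrier, counted from the minimum at the reactant end of the path, by 1.9 kcal/mol, both in electronic energy in the gas phase. The same single points return a 45.8 kcal/mol reaction energy in electronic energy between the minima at the two ends of the path at M06-2X/def2-TZVP//B3LYP-D3(BJ)/def2-SVP in the gas phase. Turning to the remaining level, set against B3LYP-D3(BJ)/def2-SVP, ωB97M-V/def2-TZVP//B3LYP-D3(BJ)/def2-SVP raises the barrier, counted from the minimum at the reactant end of the path, by 1.6 kcal/mol, both in electronic energy in the gas phase. For the fragmentation as a whole the calculation gives a 45.9 kcal/mol reaction energy in electronic energy between the minima at the two ends of the path at ωB97M-V/def2-TZVP//B3LYP-D3(BJ)/def2-SVP in the gas phase.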